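A: How far does the barrier of this ring closure depend on the level of theory, if the geometries stay as they are?

B: Start with the ring of four atoms that the reacting atoms form at the saddle point of `C/[C:5](O)=[CH:7]/[N:6]=[CH:3]/C>>C[C:5]1(O)[CH:7]=[N:6][CH:3]1C`: C5, C7, N6 and C3. Now read the two structures around those atoms. C5-C3 is the new bond, and it closes the ring. C5-C7 drops to a single bond. C7-N6 rises to a double bond. C3-N6 drops to a single bond. The open chain as drawn has two double bonds, and the product as drawn has one.

The saddle point and the minima on both sides were optimised at B3LYP-D3(BJ)/def2-SVP, in gas phase. Every other level here is a single point on those geometries. That leaves three questions. How high is the barrier at the level of the optimisation? What do the other two levels give for this same saddle point? And how far does each of them stand from the first?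

Before any energy, the convention: unless something else is named, an energy here is an electronic energy at B3LYP-D3(BJ)/def2-SVP in the gas phase, and a barrier is counted from the minimum at the reactant end of the path. To begin, the calculation finds a barrier in electronic energy above the minimum at the reactant end of the path at B3LYP-D3(BJ)/def2-SVP in the gas phase that comes to 48.8 kcal/mol. Keeping the basis set, the first single point yields a barrier in electronic energy above the minimum at the reactant end of the path at B3LYP/def2-SVP//B3LYP-D3(BJ)/def2-SVP in the gas phase that comes to 49.7 kcal/mol. The third level carries its own functional and basis set, and its single point returns a barrier in electronic energy above the minimum at the reactant end of the path at ωB97M-V/def2-TZVP//B3LYP-D3(BJ)/def2-SVP in the gas phase that comes to 47.8 kcal/mol.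

Now look at the far end of the path, where the product `CC1N=CC1(C)O` holds a ring of four atoms as drawn. What separates the two minima at each level? The geometry's own level has a 13.6 kcal/mol reaction energy in electronic energy between the minima at the two ends of the path at B3LYP-D3(BJ)/def2-SVP in the gas phase. The single point with the same basis set has a 14.8 kcal/mol reaction energy in electronic energy between the minima at the two ends of the path at B3LYP/def2-SVP//B3LYP-D3(BJ)/def2-SVP in the gas phase. The third level has a 7.5 kcal/mol reaction energy in electronic energy between the minima at the two ends of the path at ωB97M-V/def2-TZVP//B3LYP-D3(BJ)/def2-SVP in the gas phase.

Back to the barrier, and to your question of how far apart the levels stand. Take the levels in the same order, beginning with the one that shares the basis set: going from B3LYP-D3(BJ)/def2-SVP to B3LYP/def2-SVP//B3LYP-D3(BJ)/def2-SVP, in electronic energy in the gas phase, moves the barrier, counted from the minimum at the reactant end of the path, by 0.9 kcal/mol, which counts as about the same. For the remaining level, going from B3LYP-D3(BJ)/def2-SVP to ωB97M-V/def2-TZVP//B3LYP-D3(BJ)/def2-SVP, in electronic energy in the gas phase, moves the barrier, counted from the minimum at the reactant end of the path, by 1.0 kcal/mol, which counts as about the same.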